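The forecaster could see the drawn structures, the bonds that change, and nothing numerical. What was missing was any energy, any distance and any bond order from the calculation. The whole step, with labels on the reacting atoms, is `O=[C:8]=[CH2:5].C[CH:1](C)[CH:3](O)[OH:6]>>O[CH:3]=[O:6].C[CH:1](C)[C:8](=O)[CH3:5]`.

Anyone can read the bookkeeping off the drawing. The reactants are the ketene `[CH2:5]=[C:8]=O` and the diol `C[CH:1](C)[CH:3](O)[OH:6]`. In the diol, C3 carries two hydroxyl groups and the isopropyl carbon C1, and H6 sits on O6. In the ketene, C8 is the middle carbon and C5 is the methylene end. In the products, formic acid `[O:6]=[CH:3]O` and the ketone `[CH3:5][C:8](=O)[CH:1](C)C`, the isopropyl carbon is bonded to C8 and the hydrogen is bonded to C5. So H6-C5 forms and C1-C8 forms, while O6-H6 breaks and C3-C1 breaks. On the drawing C3-O6 rises to a double bond and C5-C8 drops to a single bond. The six reacting atoms O6, H6, C5, C8, C1 and C3 make up the ring at the transition state.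

On the barrier, the forecaster reasoned that cutting a single bond between two saturated carbons should cost a great deal. It reasoned that the migrating carbon has no lone pair and no pi system to help it bridge from C3 to C8. The forecaster thought an alkyl shift in a cyclic arrangement of this kind would be harder than a hydrogen shift. It expected no acid or base help, and it expected only mild help from the second hydroxyl group on C3. The barrier was therefore expected to be high despite a pull from stable products.

On the geometry, the forecaster expected C3-C1 to be clearly stretched beyond a normal single bond at the saddle point. The hydrogen was expected to sit roughly between its two partners, and that reasoning gave the guessed value for H6-C5. The forecaster judged that the heavy-atom change would be substantial but incomplete. It guessed a central transition state.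

Bond orders (Wiberg, IAO basis) and IAO charges are ours, at B3LYP-D3(BJ)/def2-SVP on the geometries of the RGD1 data set. The saddle point and the energies are that set's own: electronic energies at B3LYP-D3/TZVP in the gas phase, each side as the set optimised it, each molecule on its own. The set assigned the saddle point to this reaction with a trained classifier, and it reports no path followed from it at a DFT level.

I take the carbon skeleton as the opening question, as a bench chemist would. The optimised saddle point has C3-C1 at 2.31 Å at the transition state. For this distance, the forecast of 2.10 Å for C3-C1 is 0.21 Å shorter than the calculated value. The bond orders add that C3-C1 has made 63% of its change in bond order. On the other side of the isopropyl carbon the structure shows C1-C8 at 2.07 Å, and C1-C8 has made 43% of its change in bond order.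

Next comes the hydrogen. Its distance to the methylene end appears as H6-C5 at 1.69 Å. The forecast of 1.40 Å for H6-C5 is 0.29 Å shorter than the calculated value. Toward its oxygen the saddle point keeps O6-H6 at 1.06 Å. In shares of change, O6-H6 has made 30% of its change in bond order, and H6-C5 has made 23% of its change in bond order. Setting the hydrogen against the skeleton: at the transition state, H6-C5 is less advanced than C3-C1, and at the transition state, O6-H6 is less advanced than C3-C1. For the two new bonds, C1-C8 is further along than H6-C5 at the transition state.

The two bonds that only change order are described by a C3-O6 bond order of 1.27 at the transition state and a C5-C8 bond order of 1.45.

How far has the ring as a whole come? Over the set, on average the four forming and breaking bonds stand at 40% of their change in bond order. The same analysis yields a synchronicity of 0.78 at the transition state. As to where the saddle point stands between the two sides, the blind forecast that the transition state would be central does not hold: the transition state is early.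

Now the energies. The balance between the two sides is a reaction energy of -21.3 kcal/mol. For the way back the calculation gives a reverse barrier above the separate products that comes to 82.8 kcal/mol. In the forward direction the data set has a barrier of 61.5 kcal/mol above the separate reactants. Against that figure, the blind forecast of 45.0 kcal/mol for the barrier lies 16.5 kcal/mol under the calculated value.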